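Which bonds have to be made and broken to get from left to right in `CC(=O)/[CH:9]=[N+:6](/C)[O-:5].N#CC[CH:8]=[CH2:2]>>CC(=O)[C@@H:9]1[N:6](C)[O:5][C@H:8](CC#N)[CH2:2]1`?

The step drawn here, read from left to right, is a 1,3-dipolar cycloaddition of a nitrone to an alkene.

Two bonds are new on the right: C9-C2 forms, and O5-C8 forms. None of the bonds marked by the labels breaks outright. C9-N6 drops to a single bond, and C2-C8 drops to a single bond.

What does the nitrone bring to these bonds? In `CC(=O)/[CH:9]=[N+:6](/C)[O-:5]`, C9 carries one hydrogen and an acetyl group, and it is doubly bonded to N6. N6 bears a methyl group and a positive formal charge. O5 is bonded to N6 alone and bears a negative formal charge. The acetyl group therefore stands directly on a reacting carbon.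

What does the alkene bring? In `N#CC[CH:8]=[CH2:2]`, C2 is the methylene end, with two hydrogens. C8 carries one hydrogen and a cyanomethyl group, and the cyano group stands one methylene away from C8, outside the reacting atoms.

Which end of the alkene meets which end of the nitrone? C2 is the partner of C9, and C8 is the partner of O5. The transition state is exo, with the acetyl carbonyl s-trans to the C9-N6 double bond, and its reacting atoms form a ring of five atoms.

What is new in the product? The product `CC(=O)[C@@H:9]1[N:6](C)[O:5][C@H:8](CC#N)[CH2:2]1` holds a saturated five-membered ring of three carbons, one nitrogen and one oxygen, and it carries no formal charges. C9 now bears the acetyl group and C8 the cyanomethyl group, each beside one hydrogen, and both carbons are stereocentres.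

Electronic energies in the gas phase, barriers from the separated molecules; both levels on geometries from B3LYP-D3(BJ)/def2-SVP.

At M06-2X/def2-TZVP this step's barrier is 13.3 kcal/mol, at ωB97M-V/def2-TZVP 12.2 kcal/mol: a move by -1.1 kcal/mol.

Its class, 299 steps computed alike, has a median of -0.7 kcal/mol for that change, with eight of ten from -1.3 kcal/mol to -0.2 kcal/mol: this step lies inside that span.

Add the class's median to a barrier at M06-2X/def2-TZVP: in eight of ten or more of these steps the sum lay within 0.6 kcal/mol of the barrier at ωB97M-V/def2-TZVP; on a next step of the class allow for as much.

Tried on this step: 12.6 kcal/mol expected, 12.2 kcal/mol found at ωB97M-V/def2-TZVP: off by 0.4 kcal/mol, inside the allowance.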